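In `C[C@H:5]1[CH2:4][C:3](C2CC2)=[N:6]1>>C/[CH:5]=[N:6]\[C:3](C1CC1)=[CH2:4]`, a methyl group and one hydrogen sit on C5, a cyclopropyl group sits on C3, and C4, between C3 and C5, is a methylene carbon bearing two hydrogens. The step drawn here, read from left to right, is a four-electron ring opening of a 1-azetine. The reactant `C[C@H:5]1[CH2:4][C:3](C2CC2)=[N:6]1` is a four-membered ring of C3, C4, C5 and N6, with a double bond between C3 and N6 and single bonds around the rest of the ring. N6 carries no substituent: it is bonded to C3 and C5 alone. C5 is the one stereocentre of the molecule as drawn. C3 has the cyclopropyl group as its third neighbour, attached through one carbon of that three-membered ring. The three-membered ring stands unchanged on both sides of the arrow, and none of its bonds is among those that change. All four bonds of the four-membered ring do change. C4-C5 breaks, and it is the one bond lost in the step; no bond forms between atoms that were apart in the reactant. C3-N6 drops to a single bond. New in the open-chain product `[CH2:4]=[C:3](/[N:6]=[CH:5]\C)C1CC1` are two double bonds: C4-C3 rises to a double bond and N6-C5 rises to a double bond. C4 is now a methylene end, and C5, bearing its methyl group and one hydrogen, is no longer a stereocentre. The methyl group and C3 are drawn on the same side of N6-C5. Both barriers are electronic energies in the gas phase, counted from the reactant at its lowest located minimum, on geometries from B3LYP-D3(BJ)/def2-SVP. Between B3LYP/def2-SVP and B3LYP-D3(BJ)/def2-SVP this step's barrier moves by -1.0 kcal/mol: from 38.7 kcal/mol to 37.7 kcal/mol. Eight of ten of the 328 steps of its class computed alike show a move between -1.3 kcal/mol and +0.3 kcal/mol, with a median of -0.3 kcal/mol: this step lies inside that span. The class's median move, -0.3 kcal/mol, is small: what counts on a next step of this class computed alike is the allowance: the barrier at B3LYP/def2-SVP with the median added came within 1.0 kcal/mol of the barrier at B3LYP-D3(BJ)/def2-SVP in eight of ten or more of these steps. Held against this step: the sum, 38.4 kcal/mol, lies 0.7 kcal/mol from the barrier at B3LYP-D3(BJ)/def2-SVP, 37.7 kcal/mol: inside the allowance.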